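Reading the drawing, `c1(N)[c:2](nc2ccc(cc2c1)-c1cccnc1)[O-:1].[CH3:4][Cl:9]>>c1ccncc1-c1cc2c(cc1)n[c:2](c(c2)N)[O:1][CH3:4].[Cl-:9]`, I look at the neighbours of the reacting atoms. O1 carries the negative charge and sits on C2, a ring carbon. C2 has the ring nitrogen on one side and the carbon bearing the amino group on the other. A pyridine ring hangs on the other ring of the fused system, and no reacting atom carries it. The other reacting centre is plain: C4 carries three hydrogens and Cl9, and nothing else.

What happens here is an SN2 attack on an alkyl halide by an aryloxide. The new bond is O1-C4, and C4-Cl9 breaks. In the product, O1 stays on C2 and carries C4 as a methyl group, while Cl9 stands alone as chloride.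

How far apart are O1 and C4 at the saddle point, and how far apart are C4 and Cl9? The saddle point shows lengths of 1.98 Å for O1-C4 and 2.28 Å for C4-Cl9 at the saddle. Next to that stand C4-Cl9 measuring 1.81 Å at the start of the path and O1-C4 measuring 1.42 Å at the end of the path.

For the next numbers, the charges and the Wiberg bond orders are those of GFN2-xTB. How much bonding do O1 and C4 share at the transition state, and how much is left between C4 and Cl9? The saddle point has an O1-C4 bond order of 0.39 at the transition state and a C4-Cl9 bond order of 0.48. The bond from the ring to the oxygen comes in at a C2-O1 bond order of 1.35.

Which partner gives electrons? The substrate has given up charge at the saddle point, and the chloromethane has taken up charge at the transition state.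

How high is the step, then? The structures and energies stem from OrbMol v2, a neural network potential. For the energy, counting starts at the partners' complex, with gas-phase free energy (298 K and 1 atm, low modes after Grimme), unless said otherwise. The step comes out with a barrier of 19.0 kcal/mol. The path was traced from one starting conformer. The potential aims to copy ωB97M-V with def2-TZVPD.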